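What sits on the reacting atoms? Read it off the drawn reaction: `c1(C)cc(c(S(=O)(=O)N(c2ccc(cc2)Nc2ccnc(n2)N2CCN(CC2)C)[CH2:4])c(C)c1)C.[CH2:2]=[CH:6]C#N>>c1(c(C)cc(C)cc1C)S(N(c1ccc(cc1)Nc1nc(ncc1)N1CCN(CC1)C)[CH2:4][CH2:2][CH:6]C#N)(=O)=O`. C4 is a methylene carbon with an unpaired electron, and it is bonded to a nitrogen that also bears an arylsulfonyl group and an aryl ring. C2 is the unsubstituted terminal carbon of the alkene, and its neighbour C6 bears the cyano group. Which bonds change? C4-C2 forms, and C2-C6 becomes single. In the product the unpaired electron sits on C6.

What happens here is an addition of a carbon radical to an alkene that carries an acceptor group.

What would you expect from these structures alone? The forecaster reasoned that the nitrogen lone pair should make the radical nucleophilic toward this alkene. The forecaster argued that the sulfonyl group and the aryl ring would draw off much of that lone pair density, and that the nucleophilicity would be only moderate. It expected charge-transfer help to keep the intrinsic barrier low. The forecaster assumed that reorganizing the contacts between the partners would add a little to the barrier. A carbon-carbon sigma bond gained at the expense of a pi bond should make the step clearly exothermic, and the transition state should come early. An early transition state would leave the forming bond long.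

So how long is the forming bond at the saddle point? The optimised structure has C4-C2 measuring 2.32 Å at the transition state. The forecast of 2.30 Å for C4-C2 came out 0.02 Å too short. In the product you find C4-C2 at 1.53 Å at the path's product end. For the alkene bond, set the three structures side by side: C2-C6 at 1.33 Å at the path's reactant end, C2-C6 at 1.36 Å in the transition structure and C2-C6 at 1.49 Å in the path's last minimum.

How high does the barrier lie? The scale is gas-phase electronic energy, from the complex of both partners. OrbMol v2 (a neural network potential) gave the coordinates and energies. The computation finds a 6.0 kcal/mol barrier. The blind forecast of 7.0 kcal/mol for the barrier ended up 1.0 kcal/mol too high. And the energy of the whole step? It comes out as a -24.9 kcal/mol reaction energy, between the two end minima. The barrier counts from a single arrangement and conformer of the partners, and a lower one may exist. The potential approximates ωB97M-V in def2-TZVPD.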